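Take the step `Clc1ccccc1[C@@H:7]1[CH:9]=[CH:1][CH2:10][CH:3]=[CH:4]1>>Clc1ccccc1-[c:7]1[cH:9][cH:1][cH:10][cH:3][cH:4]1.[H][H]` and begin with the bonds: H7-H10 forms, while H7-C7 and C10-H10 break. Now look at where those hydrogens sit. C7 carries H7 and the chlorophenyl ring, and C10, the ring atom opposite C7, carries H10 beside a second hydrogen. What else changes? C7-C9, C7-C4, C1-C10 and C10-C3 gain double-bond character. The central ring of six carbons ends up as an arene ring, still carrying its chlorophenyl group. As drawn, from left to right, this step is a loss of dihydrogen from a cyclohexa-1,4-diene to an arene.

Two questions lie open. How high is the saddle point of this step? And when you quote "the barrier", which number do you mean, given that one saddle point can carry several, all of them correct? Before any number, here is the convention: energies are given in electronic energy at ωB97M-V/def2-TZVP//B3LYP-D3(BJ)/def2-SVP in the gas phase, unless something else is named, and a barrier is counted from the reactant at its lowest located minimum.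

How high, then? The calculation arrives at a barrier in electronic energy above the reactant at its lowest located minimum at ωB97M-V/def2-TZVP//B3LYP-D3(BJ)/def2-SVP in the gas phase that comes to 49.4 kcal/mol. That is our starting point, the bare electronic energy. Now put in the zero-point energy. What do you get? You get a barrier in electronic energy with zero-point energy above the reactant at its lowest located minimum at ωB97M-V/def2-TZVP//B3LYP-D3(BJ)/def2-SVP in the gas phase that comes to 44.3 kcal/mol. What comes next on the walk? Here the step stands at a barrier in enthalpy above the reactant at its lowest located minimum at ωB97M-V/def2-TZVP//B3LYP-D3(BJ)/def2-SVP in the gas phase that comes to 43.9 kcal/mol.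

The free energy of activation is the difference in free energy between the transition state and the reactant, the quantity that enters the rate constant of a step. Take it now with every mode treated as harmonic. For this step you have a barrier in free energy (harmonic, 1 atm) above the reactant at its lowest located minimum at ωB97M-V/def2-TZVP//B3LYP-D3(BJ)/def2-SVP in the gas phase that comes to 45.3 kcal/mol. You can also state this as a shift: going from electronic energy to free energy (harmonic, 1 atm) at B3LYP-D3(BJ)/def2-SVP in the gas phase lowers the barrier, counted from the reactant at its lowest located minimum, by 4.1 kcal/mol.

And the low modes? Here you reach a barrier in free energy (low modes after Grimme, 1 atm) above the reactant at its lowest located minimum at ωB97M-V/def2-TZVP//B3LYP-D3(BJ)/def2-SVP in the gas phase that comes to 44.9 kcal/mol. The last thing to change on this walk is the standard state. Change it, and you have a barrier in free energy (harmonic, 1 M) above the reactant at its lowest located minimum at ωB97M-V/def2-TZVP//B3LYP-D3(BJ)/def2-SVP in the gas phase that comes to 45.3 kcal/mol, and beside it a barrier in free energy (low modes after Grimme, 1 M) above the reactant at its lowest located minimum at ωB97M-V/def2-TZVP//B3LYP-D3(BJ)/def2-SVP in the gas phase that comes to 44.9 kcal/mol.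

Where does the step lead? Between its two ends the calculation places a reaction energy in electronic energy between the minima at the two ends of the path at ωB97M-V/def2-TZVP//B3LYP-D3(BJ)/def2-SVP in the gas phase that comes to -1.4 kcal/mol. Beside it stands a reaction energy in electronic energy between the minima at the two ends of the path at B3LYP-D3(BJ)/def2-SVP in the gas phase that comes to -5.0 kcal/mol.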